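`COC[N:9]=[N+:7]=[N-:4].CS(=O)(=O)[C:5](C)=[CH2:1]>>COC[N:9]1[N:7]=[N:4][C@@:5](C)(S(C)(=O)=O)[CH2:1]1`

`C[N:9]=[N+:7]=[N-:4].CS(=O)(=O)[C:5](C)=[CH2:1]>>CS(=O)(=O)[C@:5]1(C)[N:4]=[N:7][N:9](C)[CH2:1]1`

Read from left to right, both reactions drawn here are of one class: each is a 1,3-dipolar cycloaddition of an azide to an alkene.

What stays the same in both reactions is the alkene. Its C1 is a bare methylene end, and its C5 carries a methyl group and a methylsulfonyl group. The azide has the same chain of three nitrogens in both: N9 bears the substituent, N7 stands in the middle with a positive formal charge, and N4 is the far end with a negative one. In the methoxymethyl member and the methyl member alike, two bonds form: N9-C1 and N4-C5. Nothing comes apart as drawn; C1-C5 drops to a single bond, and N9-N7 drops to a single bond. The one group that differs sits on N9, an atom that takes on a new bond. The methyl member has a plain methyl group there. The methoxymethyl member has a methoxymethyl group, in which a methylene carbon links N9 to the oxygen of a methoxy end. Each product is a triazoline: a five-membered ring of three nitrogens and two carbons. In that ring, N9 is bonded to C1 and N7, N7 and N4 are joined by a double bond, and C5 carries the methyl and methylsulfonyl groups.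

The numbers compared are electronic energies in the gas phase; both members' barriers are counted from the separated molecules; a gap is called only where it is larger than 1.0 kcal/mol; one set of geometries, from B3LYP-D3(BJ)/def2-SVP, serves both levels.

At B3LYP-D3(BJ)/def2-SVP, the methoxymethyl member has a barrier of 7.8 kcal/mol and the methyl member one of 9.8 kcal/mol: the methoxymethyl member has the lower barrier, by 2.0 kcal/mol.

The methoxymethyl member comes to a barrier of 14.4 kcal/mol at B3LYP-D3(BJ)/def2-TZVP, the methyl member to one of 14.9 kcal/mol: the two lie 0.5 kcal/mol apart, too close to call.

Going from B3LYP-D3(BJ)/def2-SVP to B3LYP-D3(BJ)/def2-TZVP, the barrier of the methoxymethyl member moves by +6.6 kcal/mol, that of the methyl member by +5.1 kcal/mol; the methyl member's barrier less the methoxymethyl member's makes a gap of +2.0 kcal/mol before the change and of +0.5 kcal/mol after, a move of 1.5 kcal/mol.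

For the 648 pairs counted in this class, which 640 reactions make up, the sizes of the moves have these medians: 4.1 kcal/mol for a barrier, 0.5 kcal/mol for a gap; for eight of ten gaps the move is 1.0 kcal/mol or less; counted over the 382 pairs whose gap is called at B3LYP-D3(BJ)/def2-SVP: the same order at B3LYP-D3(BJ)/def2-TZVP in 316, the other order in none, too close to call in 66; this pair is among those counted.

With a further pair of the class in view, the gap at B3LYP-D3(BJ)/def2-SVP carries over to B3LYP-D3(BJ)/def2-TZVP as it is, within 1.0 kcal/mol in eight cases of ten; a barrier by itself moves by 4.1 kcal/mol in the median, at least twice as far as a gap (0.5 kcal/mol); these numbers are on the change of level alone, not on how true either level is.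

For this pair the gap's move is 1.5 kcal/mol: beyond the 1.0 kcal/mol that covers eight cases of ten; the order of the two is called at B3LYP-D3(BJ)/def2-SVP and too close to call at B3LYP-D3(BJ)/def2-TZVP.

How often such an estimate holds was counted on some computed cases of the class; for further cases it may hold less often.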